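Start with the groups on the reacting atoms, in the step as drawn: `CCC/[C:6]([CH-:2][N+:7]#[C:3]C)=[N:5]\C>>CCC[c:6]1[cH:2][n:7][c:3](C)[n:5]1C`. The step drawn here, read from left to right, is a ring closure of a C-imidoyl nitrile ylide to an imidazole.

The left-hand molecule, `C[C:3]#[N+:7][CH-:2]/[C:6](CCC)=[N:5]/C`, is an open chain whose atoms stand in the order C3, N7, C2, C6, N5, with C3 and N5 at the two ends. C3 carries a methyl group, and N5 carries another. C3 is the carbon of the nitrile ylide unit, triple-bonded to N7, and N7 bears the formal plus charge. C2 carries one hydrogen and the formal minus charge. N5 is the nitrogen of an imine, double-bonded to C6, and C6 carries the propyl group.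

The right-hand molecule, `CCC[c:6]1[cH:2][n:7][c:3](C)[n:5]1C`, is an imidazole: one neutral five-membered ring of three carbons and two nitrogens. C3-N5 is the new bond, and it closes the ring. No bond is drawn as broken. C6-N5 drops to a single bond. C2-C6 gains double-bond character. C3-N7 drops from a triple bond to a double bond in the drawn ring. The formal plus on N7 and the formal minus on C2 are both gone on the right-hand side.

A reaction energy here is the product side's energy less the reactant side's, taken between the reactant and the product, each at its lowest located minimum; the class is one in which one molecule becomes another; the level is B3LYP-D3(BJ)/def2-SVP in the gas phase, for geometries and harmonic frequencies too; each species counts as an ideal gas at 1 atm, 298.15 K. For this step the calculation gives a reaction energy of -61.4 kcal/mol in electronic energy and of -57.3 kcal/mol in free energy: its correction is +4.1 kcal/mol. Zero-point energy and thermal enthalpy give +2.0 kcal/mol of the correction, the entropy term +2.1 kcal/mol. Taking every class together, over 14,077 computed steps in which one molecule becomes another, none larger than 26 non-hydrogen atoms, 0.0 kcal/mol is the median correction, and from -1.7 kcal/mol to +2.8 kcal/mol lie four in five; so a step of no known class is estimated by its electronic reaction energy unchanged, with 2.8 kcal/mol as the margin. In this class by itself 43 steps are counted: a median correction of +4.9 kcal/mol, with four in five from +4.0 kcal/mol to +5.7 kcal/mol; this step's own correction lies inside that range. The reaction energy in free energy of a further step of this class is estimated by its electronic reaction energy plus 4.9 kcal/mol, the margin being 0.9 kcal/mol, as far as that range reaches from the median; what the margin covers is the correction's spread, not the error of a reaction energy. This step by the coarser rule: -61.4 kcal/mol unchanged, against -57.3 kcal/mol from the calculation, a gap of 4.1 kcal/mol, outside that rule's margin of 2.8 kcal/mol. The class's rule yields -61.4 kcal/mol plus 4.9 kcal/mol, that is -56.5 kcal/mol, and leaves 0.8 kcal/mol to the computed -57.3 kcal/mol: inside the class's margin of 0.9 kcal/mol; here the class's rule comes nearer.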